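How does `CCC(=O)C(=O)C=C=O` combine with `CC(=O)C(F)(F)F`, where does the transition state lie, and how high is the barrier?

The reaction as drawn is `CCC(=O)[C:7](=[O:9])[CH:8]=[C:4]=[O:6].C[C:5](C(F)(F)F)=[O:10]>>CCC(=O)[C:7]1=[CH:8][C:4](=[O:6])[O:10][C@:5](C)(C(F)(F)F)[O:9]1`. C7 carries a propanoyl group and the carbonyl oxygen O9, and it is joined to C8, which bears one hydrogen. C8 is doubly bonded to the ketene carbon C4, and C4 bears O6. In the ketone, C5 carries a methyl group and the trifluoromethyl group and is doubly bonded to O10. O9-C5 forms and C4-O10 forms, giving two new bonds. C7-C8 rises to a double bond, while O9-C7, C8-C4 and C5-O10 drop to single bonds. The product holds a six-membered ring.

As drawn, from left to right, this step is a [4+2] cycloaddition of an alpha-oxoketene with a carbonyl compound to a 1,3-dioxin-4-one.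

From these structures the forecaster reasoned that C4 would be a strongly electrophilic site ready to take a lone pair from O10. It reasoned that the trifluoromethyl group would make C5 electrophilic and would help O9-C5 close once C4-O10 had begun. The forecaster expected C4-O10 to be largely made at the transition state, with O9-C5 closing afterward. The forecaster judged that one bond largely made and the other just begun would place the transition state centrally. It expected the late closure of O9-C5 to give the path two stages. The forecaster reasoned that the reactive ketene and the electrophilic C5 would ease the barrier, while the weakened donor strength of O10 would raise it.

Now the path. Barriers are counted from the complex of the two partners; unless something else is named they are given in electronic energy, in the gas phase, at B3LYP-D3(BJ)/def2-SVP. By bond order is meant the Wiberg bond order in the IAO basis.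

The atoms to watch are O9, C5, C4 and O10: at 1% of the stretch of the path in which the bonds change the electronic energy at B3LYP-D3(BJ)/def2-SVP in the gas phase is 5.5 kcal/mol above the complex of the two partners, with O9-C5 at 2.38 Å (bond order 0.07), C4-O10 at 2.46 Å (0.05).

Where does the transition state lie? The transition state comes at 48% of the stretch of the path in which the bonds change. The blind forecast that the transition state would be central does not hold: judged by how far the bond changes have come, the transition state is early.

How high is this saddle point? The calculation gives a barrier of 8.1 kcal/mol in electronic energy above the complex of the two partners at B3LYP-D3(BJ)/def2-SVP in the gas phase. Beside it stands a barrier of 11.5 kcal/mol in electronic energy above the complex of the two partners at ωB97M-V/def2-TZVP//B3LYP-D3(BJ)/def2-SVP in the gas phase. The blind forecast of 21.0 kcal/mol for the barrier in electronic energy above the complex of the two partners at B3LYP-D3(BJ)/def2-SVP in the gas phase came out 12.9 kcal/mol too high.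

Do C4-O10 and O9-C5 change together or one after the other? C4-O10 and O9-C5 are about equally far along at the transition state. C4-O10 is half changed at 67% of the stretch of the path in which the bonds change, and O9-C5 is half changed at 68% of that stretch. The blind forecast that C4-O10 would change before O9-C5 along the path stays open: the calculation does not settle it.

For the profile as a whole, the forecast that the path would run in two stages does not hold: the path has a single stage.

The same two bonds, O9-C5 and C4-O10, mark the next point: at 74% of the stretch of the path in which the bonds change the electronic energy at B3LYP-D3(BJ)/def2-SVP in the gas phase is 2.9 kcal/mol above the complex of the two partners, with O9-C5 at 1.80 Å (bond order 0.54), C4-O10 at 1.68 Å (0.59). At 74% of that stretch the path is not yet at its end: the energy there lies 21.5 kcal/mol above the minimum at the product end of the path. The step has a -18.6 kcal/mol reaction energy in electronic energy between the minima at the two ends of the path at B3LYP-D3(BJ)/def2-SVP in the gas phase.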